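`[CH2:9]=[NH+:8][CH2-:6].C[C:7](C)=[CH:5]OC(F)(F)F`

What happens to the barrier of one ring-forming addition when a single group on the alkene is exchanged, and which other quantity changes from member to member along with it?

The position that varies is the group on C5, and four groups are tried there: trifluoromethoxy, cyanomethyl, trifluoromethyl and difluoromethyl. The dipole `C=[NH+][CH2-]` stays the same throughout. Its partners are the alkenes `CC(C)=COC(F)(F)F`, `CC(C)=CCC#N`, `CC(C)=CC(F)(F)F` and `CC(C)=CC(F)F`. For the trifluoromethoxy member the whole step is drawn as `[CH2:9]=[NH+:8][CH2-:6].C[C:7](C)=[CH:5]OC(F)(F)F>>C[C:7]1(C)[CH2:9][NH:8][CH2:6][C@@H:5]1OC(F)(F)F`, and the same labels serve the other three members.

All four members share these bond changes. Two bonds form, C9-C7 and C6-C5, each joining a carbon end of the dipole to a carbon of the alkene. C9-N8 drops to a single bond, and C7-C5 drops to a single bond. The atoms C5, C6, N8, C9 and C7 end up in one ring of five atoms, with N8 as a neutral ring nitrogen that keeps its hydrogen. C7 carries two methyl groups in every member, and C5 carries one hydrogen and the varied group.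

The difference therefore sits directly on a reacting atom, and the structures sort the groups by the atom that binds to C5. In the trifluoromethoxy member that atom is an oxygen, and the three fluorines sit on the carbon bonded to that oxygen. In the other three members it is a carbon. That carbon holds three fluorines in the trifluoromethyl member, two fluorines and a hydrogen in the difluoromethyl member, and two hydrogens and the cyano group in the cyanomethyl member. The drawings thus give one oxygen-bound group and three carbon-bound groups, and among the carbon-bound ones the cyanomethyl group holds no fluorine at all.

How high is the barrier for each member, and how wide is the gap between them? What follows is electronic energy at ωB97M-V/def2-TZVP on geometries from B3LYP-D3(BJ)/def2-SVP in the gas phase, with each barrier counted from the separated molecules, wherever nothing else is named. For the four alkenes, in rising order of the barrier in electronic energy above the separated molecules at ωB97M-V/def2-TZVP//B3LYP-D3(BJ)/def2-SVP in the gas phase: the trifluoromethyl member, -2.2 kcal/mol, and the cyanomethyl member, -1.9 kcal/mol, and the difluoromethyl member, -1.7 kcal/mol, about the same; the trifluoromethoxy member, 2.7 kcal/mol. The four members span a range of 4.9 kcal/mol between the lowest and the highest value of the barrier in electronic energy above the separated molecules at ωB97M-V/def2-TZVP//B3LYP-D3(BJ)/def2-SVP in the gas phase in the series. Beside it stands a range of 6.2 kcal/mol between the lowest and the highest value of the barrier in electronic energy above the separated molecules at B3LYP-D3(BJ)/def2-SVP in the gas phase in the series.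

Does the reaction energy change along with the barrier? Start with the one oxygen-bound group, where the step comes with a reaction energy for the trifluoromethoxy member of -72.9 kcal/mol in electronic energy between the separate, relaxed molecules of the two sides at ωB97M-V/def2-TZVP//B3LYP-D3(BJ)/def2-SVP in the gas phase. The carbon that bears the cyano group stands at a reaction energy for the cyanomethyl member of -72.4 kcal/mol in electronic energy between the separate, relaxed molecules of the two sides at ωB97M-V/def2-TZVP//B3LYP-D3(BJ)/def2-SVP in the gas phase. The carbon with three fluorines carries a reaction energy for the trifluoromethyl member of -73.4 kcal/mol in electronic energy between the separate, relaxed molecules of the two sides at ωB97M-V/def2-TZVP//B3LYP-D3(BJ)/def2-SVP in the gas phase. The carbon with two fluorines and a hydrogen carries a reaction energy for the difluoromethyl member of -74.1 kcal/mol in electronic energy between the separate, relaxed molecules of the two sides at ωB97M-V/def2-TZVP//B3LYP-D3(BJ)/def2-SVP in the gas phase.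

How far have the two new bonds come at the saddle point? The charges are IAO charges and the bond orders are of Wiberg's kind, in the IAO basis, at B3LYP-D3(BJ)/def2-SVP. The transition state is early in all four members. C9-C7 has covered 25% of the way to its product bond order at the transition state of the trifluoromethoxy member, and C6-C5 has covered 26% of the way to its product bond order. C9-C7 has covered 27% of the way to its product bond order at the transition state of the cyanomethyl member, and C6-C5 has covered 25% of the way to its product bond order. C9-C7 has covered 23% of the way to its product bond order at the transition state of the trifluoromethyl member, and C6-C5 has covered 20% of the way to its product bond order. C9-C7 has covered 23% of the way to its product bond order at the transition state of the difluoromethyl member, and C6-C5 has covered 21% of the way to its product bond order. The oxygen-bound group has a fact of its own here: C6-C5 and C9-C7 are about equally far along at the transition state of the trifluoromethoxy member.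

What charge does C5 hold at that point, the atom that bears the varied group? The optimised structures show C5 with a charge of -0.02 e at the transition state of the trifluoromethoxy member and C5 with a charge of -0.19 e at the transition state of the cyanomethyl member. They also show C5 with a charge of -0.26 e at the transition state of the trifluoromethyl member and C5 with a charge of -0.24 e at the transition state of the difluoromethyl member. The other alkene carbon is the next atom to ask about. The same structures have C7 with a charge of -0.01 e at the transition state of the trifluoromethoxy member and C7 with a charge of 0.01 e at the transition state of the cyanomethyl member, and they have C7 with a charge of 0.04 e at the transition state of the trifluoromethyl member and C7 with a charge of 0.02 e at the transition state of the difluoromethyl member.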